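Two molecules meet, `N#CC#[N+][O-]` and `CO/C=C/C=O`, and the opening question is what stands on the atoms that will react. In `N#C[C:2]#[N+:8][O-:4]`, C2 carries a cyano group and is joined by a triple bond to N8, which bears the positive formal charge, while O4 at the other end bears the negative one. In `CO/[CH:1]=[CH:5]/C=O`, C1 and C5 share the double bond. C1 carries a methoxy group and C5 carries a formyl group. Each of these two carbons also holds one hydrogen.

Which bonds can form? Each end of the chain of C2, N8 and O4 can go to either carbon of the double bond, and that makes two paths. On the path named formyl-bearing carbon at carbon, C2-C5 and O4-C1 form, giving `CO[C@@H:1]1[O:4][N:8]=[C:2](C#N)[C@H:5]1C=O`. On the path named formyl-bearing carbon at oxygen, C2-C1 and O4-C5 form, giving `CO[C@H:1]1[C:2](C#N)=[N:8][O:4][C@@H:5]1C=O`. Either way the product holds a ring of five atoms. Both paths share the rest of the change: C2-N8 drops to a double bond and C1-C5 drops to a single bond. The cyano group stays on C2, the methoxy group on C1 and the formyl group on C5.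

What would one expect from the structures alone? The forecaster reasoned that C2 would be the electrophilic end of the dipole and O4 its nucleophilic end. The forecaster reasoned that the cyano group would make C2 more electrophilic still. The forecaster expected the methoxy group on C1 to donate into the double bond and the formyl group on C5 to withdraw from it. The forecaster judged that C5 would carry the largest share of the occupied pi density and that C1 would be the electrophilic site. The forecaster reasoned that matching the ends would put C2 onto C5 and O4 onto C1, and that the reversed alignment would mismatch both substituent effects. The forecaster expected that the formyl-bearing carbon at carbon path would have the lower barrier, and it guessed a size for the gap between the two.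

Barriers are counted from the separated molecules; unless something else is named they are given in electronic energy, in the gas phase, at ωB97M-V/def2-TZVP//B3LYP-D3(BJ)/def2-SVP. The blind forecast that the formyl-bearing carbon at carbon path would have the lower barrier holds: the barrier in electronic energy above the separated molecules at ωB97M-V/def2-TZVP//B3LYP-D3(BJ)/def2-SVP in the gas phase on the formyl-bearing carbon at oxygen path, 18.3 kcal/mol, is higher than that on the formyl-bearing carbon at carbon path, 13.4 kcal/mol. On the size of the gap, the blind forecast of 3.5 kcal/mol for the gap by which the formyl-bearing carbon at carbon path would lie below the other, both barriers taken in electronic energy above the separated molecules at ωB97M-V/def2-TZVP//B3LYP-D3(BJ)/def2-SVP in the gas phase, came out 1.4 kcal/mol too small, which counts as a hit.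

What do the two transition states look like? In both the formyl group is s-cis to the reacting double bond, and in both the reacting atoms form a ring of five atoms. Lengths and charges describe them, and by bond order is meant the Wiberg bond order in the IAO basis, by charge the IAO charge, at B3LYP-D3(BJ)/def2-SVP. The calculation places the new bonds at 2.23 Å for C2-C5 and 2.42 Å for O4-C1 at the transition state of the formyl-bearing carbon at carbon path. The rival saddle point has 2.14 Å for C2-C1 and 2.31 Å for O4-C5 at the transition state of the formyl-bearing carbon at oxygen path. The transition state is early in both paths.

How do the two paths stand side by side? In the calculation, the barrier in electronic energy above the separated molecules at ωB97M-V/def2-TZVP//B3LYP-D3(BJ)/def2-SVP in the gas phase of the formyl-bearing carbon at oxygen path lies 4.9 kcal/mol above that of the formyl-bearing carbon at carbon path. The formyl-bearing carbon at carbon path is favoured over the formyl-bearing carbon at oxygen path, of the paths computed. A second pair of barriers comes from the geometry calculation itself: the barrier in electronic energy above the separated molecules at B3LYP-D3(BJ)/def2-SVP in the gas phase on the formyl-bearing carbon at oxygen path, 14.1 kcal/mol, is higher than that on the formyl-bearing carbon at carbon path, 9.4 kcal/mol. The products come next: the reaction energy in electronic energy between the separate, relaxed molecules of the two sides at ωB97M-V/def2-TZVP//B3LYP-D3(BJ)/def2-SVP in the gas phase on the formyl-bearing carbon at carbon path, -47.1 kcal/mol, is lower than that on the formyl-bearing carbon at oxygen path, -39.5 kcal/mol.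

What remains is the charge on the reacting atoms at the two saddle points. At the cyano-bearing carbon, the charge on C2 at the transition state of the formyl-bearing carbon at carbon path, 0.00 e, is more positive than that at the transition state of the formyl-bearing carbon at oxygen path, -0.03 e. The carbons of the former double bond carry charges as well, and one structure has a charge of -0.25 e on C5 at the transition state of the formyl-bearing carbon at carbon path and a charge of 0.15 e on C1. The other structure has a charge of -0.19 e on C5 at the transition state of the formyl-bearing carbon at oxygen path and a charge of 0.10 e on C1. At the oxygen end, the charge on O4 at the transition state of the formyl-bearing carbon at carbon path, -0.30 e, is more negative than that at the transition state of the formyl-bearing carbon at oxygen path, -0.23 e.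

Does the charge on O4 go along with the barrier here?

In this pair the lower barrier in electronic energy above the separated molecules at ωB97M-V/def2-TZVP//B3LYP-D3(BJ)/def2-SVP in the gas phase goes with the more negative charge on O4 at the transition state.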